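`C[C:7](C)=[S+:2][O-:8].C[C:1]#[C:9]c1ccccc1F`

The ring to watch has five atoms: C7, S2 and O8 from one molecule, C1 and C9 from the other. As drawn, the reaction is `C[C:7](C)=[S+:2][O-:8].C[C:1]#[C:9]c1ccccc1F>>C[C:7]1(C)[S:2][O:8][C:1](C)=[C:9]1c1ccccc1F`. As drawn, from left to right, this step is a 1,3-dipolar cycloaddition of a sulfine (a thiocarbonyl oxide) to an alkyne.

Start with what the drawing tells a synthetic chemist. On the left, C7 carries two methyl groups and is double-bonded to S2. S2 holds the formal plus charge, and O8, bonded to S2, holds the formal minus. In the alkyne, C1 carries a methyl group, C9 carries the fluorophenyl ring, and C1 and C9 share a triple bond. On the right, C7 is bonded to C9 and O8 is bonded to C1, so a ring closes through two new bonds, C7-C9 and O8-C1. In that drawn ring, S2 sits between C7 and O8, and C1 sits between O8 and C9. C7-S2 drops to a single bond. C9-C1 is drawn triple on the left and double on the right, and the formal charges on S2 and O8 are gone.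

Anyone planning to make this ring wants to know how high the climb is and where on the path its top lies. What follows is electronic energy at B3LYP-D3(BJ)/def2-SVP in the gas phase wherever nothing else is named, with each barrier counted from the complex of the two partners. Throughout, by bond order is meant the Wiberg bond order in the IAO basis. Along the path the bonds change in one stage.

How high is the top of the climb? The calculation arrives at a barrier in electronic energy above the complex of the two partners at B3LYP-D3(BJ)/def2-SVP in the gas phase that comes to 24.1 kcal/mol, beside a barrier in electronic energy above the complex of the two partners at ωB97M-V/def2-TZVP//B3LYP-D3(BJ)/def2-SVP in the gas phase that comes to 31.0 kcal/mol.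

Where on the path does the transition state lie? The transition state comes at 38% of the stretch of the path in which the bonds change. Judged by how far the bond changes have come, the transition state is early.

Where along the stretch does each new bond, C7-C9 and O8-C1, reach the midpoint of its change? C7-C9 is half changed at 53% of the stretch of the path in which the bonds change, and O8-C1 is half changed at 49% of that stretch.

The atoms to look at next are C7 with C9, and O8 with C1. 51% into the stretch of the path in which the bonds change, the electronic energy at B3LYP-D3(BJ)/def2-SVP in the gas phase stands at 21.0 kcal/mol above the complex of the two partners; C7-C9 is 2.22 Å long (bond order 0.45), O8-C1 is 1.84 Å long (0.56).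

Stay with the same two pairs of atoms, C7 with C9 and O8 with C1. 99% into that stretch the energy stands at -25.7 kcal/mol; C7-C9 is 1.63 Å long (bond order 0.92), O8-C1 is 1.39 Å long (1.02).

The point at 99% of that stretch is not the path's end: its energy stands 19.1 kcal/mol above the minimum at the product end of the path. The step has a -44.8 kcal/mol reaction energy in electronic energy between the minima at the two ends of the path at B3LYP-D3(BJ)/def2-SVP in the gas phase. The def2-SVP basis is too small for the bonds of oxidised sulfur. On the same geometries the more reliable ωB97M-V/def2-TZVP gives this step a reaction energy of -39.2 kcal/mol.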